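I start with the two molecules. The larger one is `[H]/N=C(/C[C-:7]=[NH2+:4])C(C)=O`. C7 carries a formal negative charge and is drawn with a double bond to N4, which carries the formal positive charge. On the other side of C7 sits a methylene group, then an imine carbon, then an acetyl group. The small partner is `O=[CH2:9]`, with C9 as its carbon and H9 as one of its two hydrogens.

Now the product, `[H]/N=C(/C[CH:7]([CH:9]=O)[NH2:4])C(C)=O`. C7 has four single bonds there. I go through them. One goes to the methylene group, as in the starting molecule. One goes to N4, now a neutral amino nitrogen. Two are new. C7-H9 forms. C7-C9 forms. On the small partner, C9-H9 breaks. C9 keeps its oxygen and its other hydrogen, so an aldehyde group hangs on C7 in the product. As drawn, C7-N4 drops to a single bond. In effect C7 pushes itself between C9 and H9. Three atoms, C7, H9 and C9, make the ring at the transition state, and N4 stands outside it.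

How high is the climb? I have nothing for this case yet. I can borrow from relatives.

What makes these reactions one class: C7-H9 and C7-C9 form, C9-H9 breaks, and C7-N4 changes its bond order; two reactant molecules; the RGD1 data set, computed anew at B3LYP-D3(BJ)/def2-SVP. Nothing else is shared by rule. The numbers of the class are counted over 36 of the reactions of this class from the RGD1 data set that we have computed anew, each with a path of our own that joins its two ends.

Before I take a number from that set, I fix the convention: energies are given in electronic energy at ωB97M-V/def2-TZVP//B3LYP-D3(BJ)/def2-SVP in the gas phase, unless something else is named, and a barrier is counted from the complex of the two partners.

How close does such borrowing come among the relatives themselves? The test over them gives a mean absolute error of 5.3 kcal/mol for the card's own estimate of the barrier in electronic energy (the median of the other members), each member left out in turn. I keep that figure in mind as the width of my ruler.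

What is the anchor? The set has a median barrier of the class of 29.7 kcal/mol in electronic energy above the complex of the two partners. That is a median, and it belongs to the set.

Now the transfer to my case. Here the class card's estimate of 29.8 kcal/mol for the barrier in electronic energy above the complex of the two partners at ωB97M-V/def2-TZVP//B3LYP-D3(BJ)/def2-SVP in the gas phase, made without this reaction, came out 0.3 kcal/mol too high.

What stands behind that comparison? For this reaction itself the calculation finds a barrier of 29.5 kcal/mol in electronic energy above the complex of the two partners at ωB97M-V/def2-TZVP//B3LYP-D3(BJ)/def2-SVP in the gas phase. And the other end of the path? From one minimum to the other I get a reaction energy of -48.2 kcal/mol in electronic energy between the minima at the two ends of the path at ωB97M-V/def2-TZVP//B3LYP-D3(BJ)/def2-SVP in the gas phase.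

Energies done. I turn to the geometry of the three-atom ring. What do the relatives show for its three sides? Their saddle points have a median C7-H9 length of 1.22 Å at the transition states of the class, a median C7-C9 length of 2.30 Å and a median C9-H9 length of 1.45 Å. Toward the long end of the spread I note a 90th-percentile C7-H9 length of 1.24 Å and a 90th-percentile C9-H9 length of 1.55 Å.

Bond by bond, then. For the new bond to hydrogen, the class card's estimate of 1.22 Å for C7-H9 at the transition state, made without this reaction, came out 0.01 Å too long. For the new carbon-carbon bond, the class card's estimate of 2.29 Å for C7-C9 at the transition state, made without this reaction, came out 0.09 Å too short. For the bond that is given up, the class card's estimate of 1.45 Å for C9-H9 at the transition state, made without this reaction, came out 0.09 Å too short.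

The optimised saddle point of my case has C7-H9 at 1.21 Å and C7-C9 at 2.38 Å and C9-H9 at 1.54 Å at the transition state.

Lengths alone do not tell me how far a bond has come. For that I need another yardstick: bond orders are Wiberg bond orders in the IAO basis, at B3LYP-D3(BJ)/def2-SVP. Which of the two new bonds on C7 has come further? By that yardstick, at the transition state, C7-C9 is less advanced than C7-H9. And against the breaking bond, at the transition state, C7-C9 is less advanced than C9-H9. Where along the path does the saddle point lie? On that count, this is a central transition state.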